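The question is which bonds change in `C/[CH:5]=[N:6]\[CH:1](O)[N:4](C)C>>C[CH:5](/[N:6]=[CH:1]/O)[N:4](C)C` and what barrier this step has. N4-C5 has to be made and C1-N4 has to be broken. In this step a carbon-nitrogen bond forms, a carbon-nitrogen bond breaks, a carbon-nitrogen single bond becomes a double bond and a carbon-nitrogen double bond becomes a single bond; the steps of its class, steps that start from one molecule, taken from a public data set and computed anew, all share this pattern of bonds between the same elements. Of a structure only the changing bonds, and which of them have an atom in common, decide on membership; 10 non-hydrogen atoms is the largest member's size. The reactant is a single open-chain molecule, an imine, with no formal charge on any atom. Its carbon C5 carries a methyl group and a hydrogen and is doubly bonded to N6. N6 is singly bonded to C1, and C1 bears a hydroxyl group, a hydrogen and N4, the nitrogen of a dimethylamino group. C1 and C5 are the two carbons on either side of N6, and each has one hydrogen. Neither nitrogen bears a hydrogen. In the same step, C5-N6 drops to a single bond and C1-N6 rises to a double bond. At the saddle point, C1, N6, C5 and N4 form a ring of four atoms. New in the product are the single bond from C5 to N4 and the double bond from C1 to N6: C5 now bears a methyl group, a hydrogen and both nitrogens, and C1 bears a hydroxyl group and a hydrogen. In this class one molecule passes through the saddle point; its barriers here are measured from the minimum at the reactant end of the path, at B3LYP-D3(BJ)/def2-SVP, gas phase, on that level's own geometries and harmonic frequencies. A barrier with zero-point energy is the electronic barrier plus the change in the energy that vibrations retain at absolute zero. A correction of -0.8 kcal/mol leads from this step's barrier of 47.9 kcal/mol in electronic energy to 47.1 kcal/mol with zero-point energy. Four in five of 99 counted steps of the class show a correction from -2.5 kcal/mol to -0.8 kcal/mol, median -1.6 kcal/mol; this step's correction lies at the upper end of that range. With 1.6 kcal/mol taken off, the electronic barrier met the barrier with zero-point energy within 0.9 kcal/mol in at least four of five counted steps; the same serves for a further step of the class. 47.9 kcal/mol less 1.6 kcal/mol leaves 46.3 kcal/mol; computed: 47.1 kcal/mol; the gap, 0.8 kcal/mol, lies inside the margin.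

How often such an estimate holds was counted on some computed cases of the class; for further cases it may hold less often.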